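What does one group, bonded to none of the reacting atoms, do to a hydrogen relay through a water molecule? Begin with the cyano member, drawn here as a reaction: `N#Cc1cc[nH:9][c:1](=[O:5])n1.[OH2:4]>>N#Cc1cc[n:9][c:1]([OH:5])n1.[OH2:4]`. Read it with me. H9 leaves N9 and forms a new bond to O4. H4 leaves O4 and forms a new bond to O5. C1-O5 drops to a single bond.

The chloro member, `[O:5]=[c:1]1nc(Cl)cc[nH:9]1`, carries chlorine in place of the cyano group and is otherwise the same. Where does that group stand? On a ring carbon joined to the unlabelled ring nitrogen, and this nitrogen is joined to C1. Neither group gains or loses a bond, and neither stands next to an atom that does. The change sits further off, out on the ring.

Three questions are open, then. Does the barrier move? Do the bonds at the transition state stand in another order? Where does the step end?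

Take the barrier. Unless something else is named, barriers are counted from the separated molecules and given in electronic energy, in a conductor-like polarizable continuum model of water, at ωB97M-V/def2-TZVP//B3LYP-D3(BJ)/ma-def2-SVP (with p functions on hydrogen); the geometries were optimised in that medium too. Going from the cyano member to the chloro member raises the barrier in electronic energy above the separated molecules at ωB97M-V/def2-TZVP//B3LYP-D3(BJ)/ma-def2-SVP (with p functions on hydrogen) in a conductor-like polarizable continuum model of water by 1.5 kcal/mol, from 9.8 kcal/mol to 11.3 kcal/mol.

Now look at each transition state. Charges are IAO charges and bond orders are Wiberg bond orders in the IAO basis, at B3LYP-D3(BJ)/ma-def2-SVP (with p functions on hydrogen). Start with H9-N9, the bond on a ring atom, and set it against the two bonds at H4. You find that at the transition state of the cyano member, H9-N9 is further along than O5-H4, and at the transition state of the cyano member, H9-N9 is further along than O4-H4. Turn to the other member: H9-N9 is further along than O5-H4 at the transition state of the chloro member, and H9-N9 is further along than O4-H4 at the transition state of the chloro member.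

Next comes O4, the atom that takes one hydrogen and gives up another. How do its two bonds stand? At the transition state of the cyano member, H9-O4 is further along than O4-H4. At the transition state of the chloro member, O4-H4 is less advanced than H9-O4.

What about H9-O4 against O5-H4? At the transition state of the cyano member, O5-H4 is less advanced than H9-O4. At the transition state of the chloro member, H9-O4 is further along than O5-H4.

And the pair at H4 itself? At the transition state of the cyano member, O4-H4 and O5-H4 are about equally far along. At the transition state of the chloro member, O5-H4 and O4-H4 are about equally far along.

Where on the path do these saddle points stand? The transition state is central in both members. Set the two members side by side on progress, charges and evenness: the two members are about the same in the mean share of their change in bond order that the four forming and breaking bonds have made, the charge on H9, the charge on N9, the charge on O5, the charge on O4, the charge on H4 and the synchronicity, all at the transition state.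

Where does the step end? The reaction energy in electronic energy between the separate, relaxed molecules of the two sides at ωB97M-V/def2-TZVP//B3LYP-D3(BJ)/ma-def2-SVP (with p functions on hydrogen) in a conductor-like polarizable continuum model of water for the cyano member, 3.2 kcal/mol, is lower than that for the chloro member, 5.1 kcal/mol.

How far does the effect hang on the level? Compare this with the barriers you met earlier: the barrier in electronic energy above the separated molecules at B3LYP-D3(BJ)/ma-def2-SVP (with p functions on hydrogen) in a conductor-like polarizable continuum model of water for the cyano member, 8.6 kcal/mol, is lower than that for the chloro member, 10.0 kcal/mol.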